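We change one group and nothing else: where the 3-fluorophenyl member carries a 3-fluorophenyl ring, the trifluoroacetyl member carries a trifluoroacetyl group. Let us put both molecules on the board, `[CH2:8]=[CH:9][CH2:2][B-:6](F)(F)[N+:4](=[CH2:5])Cc1cccc(F)c1` and `[CH2:8]=[CH:9][CH2:2][B-:6](F)(F)[N+:4](=[CH2:5])CC(=O)C(F)(F)F`. In each, N4 bears a formal plus charge and has a double bond to C5 and a single bond to B6. B6 bears a formal minus charge, two fluorines and the chain C2, C9, C8, with a double bond between C9 and C8.

Now we draw the step itself, here for the 3-fluorophenyl member: `Fc1cccc(C[N+:4]([B-:6](F)(F)[CH2:2][CH:9]=[CH2:8])=[CH2:5])c1>>Fc1cccc(C[N:4]([B:6](F)F)[CH2:5][CH2:8][CH:9]=[CH2:2])c1`. Going through the drawing, C8-C5 forms, C2-B6 breaks, C9-C2 rises to a double bond, C8-C9 drops to a single bond and N4-C5 drops to a single bond. The reacting atoms form a ring of six atoms at the transition state, a chair in both members.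

Where is our change relative to all this? The varied group hangs on a methylene carbon that takes part in no bond that forms or breaks. That carbon is bonded to N4, and N4 is bonded to both C5 and B6. The group therefore stands outside the ring, one carbon away from it.

That leaves us with some open questions. What does the swap do to the barrier? What happens at each saddle point? Where does the step end?

Unless something else is named, barriers are counted from the reactant at its lowest located minimum and given in electronic energy, in the gas phase, at ωB97M-V/def2-TZVP//B3LYP-D3(BJ)/def2-SVP. Across the pair, going from the 3-fluorophenyl member to the trifluoroacetyl member lowers the barrier in electronic energy above the reactant at its lowest located minimum at ωB97M-V/def2-TZVP//B3LYP-D3(BJ)/def2-SVP in the gas phase by 3.1 kcal/mol, from 9.2 kcal/mol to 6.1 kcal/mol.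

Now let us turn to the saddle points. By bond order is meant the Wiberg bond order in the IAO basis, at B3LYP-D3(BJ)/def2-SVP. On the position along the path, the transition state is early in both members. C5 is the carbon bonded to N4, so we take C8-C5 and then C2-B6. How far has each bond come in each member, and how evenly do the two change? The two members are about the same in the mean share of their change in bond order that the two forming and breaking bonds have made, the share of its change in bond order that C8-C5 has made, the share of its change in bond order that C2-B6 has made and the synchronicity, all at the transition state.

Next we follow the path down to the end of the step, with the new chain on N4 in `C=CCCN(Cc1cccc(F)c1)B(F)F` and `C=CCCN(CC(=O)C(F)(F)F)B(F)F`. Between reactant and product, the reaction energy in electronic energy between the reactant and the product, each at its lowest located minimum at ωB97M-V/def2-TZVP//B3LYP-D3(BJ)/def2-SVP in the gas phase for the 3-fluorophenyl member, -24.9 kcal/mol, is higher than that for the trifluoroacetyl member, -29.1 kcal/mol.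

One more look at the two barriers, with the energies now from the functional and basis set of the geometries: the barrier in electronic energy above the reactant at its lowest located minimum at B3LYP-D3(BJ)/def2-SVP in the gas phase for the trifluoroacetyl member, 3.5 kcal/mol, is lower than that for the 3-fluorophenyl member, 5.1 kcal/mol.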